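The first reactant, `CO[C:5]1([OH:1])C[CH:4]1O`, is a three-membered carbon ring. Its ring carbon C5 carries a methoxy group and a hydroxyl group, whose oxygen is O1 and whose hydrogen is H1. The neighbouring ring carbon C4 carries a hydroxyl group of its own, and the third ring atom is a methylene group. The second reactant, `[CH2:2]=[O:3]`, is a carbonyl compound made of the carbon C2 and the oxygen O3. With labels the whole change is `CO[C:5]1([OH:1])C[CH:4]1O.[O:3]=[CH2:2]>>CO[C:5](C[CH:4](O)[CH2:2][OH:3])=[O:1]`.

Which bonds must change to reach the product `CO[C:5](=[O:1])C[CH:4](O)[CH2:2][OH:3]`? C4-C2 forms and O3-H1 forms. C4-C5 breaks, which opens the ring, and O1-H1 breaks. C5-O1 rises to a double bond, so C5 ends as the carbon of a methyl ester. C2-O3 drops to a single bond. The atoms O1, H1, O3, C2, C4 and C5 make up a ring of six atoms at the transition state.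

What would one expect from the structures alone? The forecaster reasoned that opening the ring would leave C4 with carbanion-like character, and that C2 would capture it. It reasoned that negative charge would gather on O3 as C4 came up to C2, and that only then would O3 pull H1 across from O1. The forecaster therefore expected C4-C2 to change before O3-H1. The proton transfer should, it thought, be completed in a separate later phase of the descent, so that the path would run in two stages through one transition state. The forecaster pictured that transition state as central in the heavy-atom coordinates. The forecaster judged that breaking a carbon-carbon bond while moving a proton between two oxygens should cost energy, and that the small reactive carbonyl partner should help.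

Two conventions are needed for the walk along the path. On energies, unless something else is named, an energy here is an electronic energy at B3LYP-D3(BJ)/def2-SVP in the gas phase, and a barrier is counted from the complex of the two partners. On the bonds, by bond order is meant the Wiberg bond order in the IAO basis, by charge the IAO charge.

Where do the four bonds stand on the way up? The ring bond and the distance between the two carbons are the things to look at: 26% into the stretch of the path in which the bonds change, the electronic energy at B3LYP-D3(BJ)/def2-SVP in the gas phase stands at 20.6 kcal/mol above the complex of the two partners; C4-C2 is 2.31 Å long (bond order 0.20), O3-H1 is 1.61 Å long (0.14), C4-C5 is 1.75 Å long (0.64), O1-H1 is 1.00 Å long (0.72).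

How high is the top? The calculation gives a barrier of 22.3 kcal/mol in electronic energy above the complex of the two partners at B3LYP-D3(BJ)/def2-SVP in the gas phase. Beside it stands a barrier of 26.2 kcal/mol in electronic energy above the complex of the two partners at ωB97M-V/def2-TZVP//B3LYP-D3(BJ)/def2-SVP in the gas phase. On the height, the blind forecast of 28.0 kcal/mol for the barrier in electronic energy above the complex of the two partners at B3LYP-D3(BJ)/def2-SVP in the gas phase came out 5.7 kcal/mol too high.

Where on the path does the top lie? The calculation places it as follows: the transition state comes at 41% of the stretch of the path in which the bonds change. On the position, the blind forecast that the transition state would be central does not hold: judged by how far the bond changes have come, the transition state is early.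

What does the molecule look like just beyond the top? The place of H1 between its two oxygens deserves attention now: 51% into the stretch of the path in which the bonds change, the electronic energy at B3LYP-D3(BJ)/def2-SVP in the gas phase stands at 20.9 kcal/mol above the complex of the two partners; C4-C2 is 2.14 Å long (bond order 0.47), O3-H1 is 1.38 Å long (0.31), C4-C5 is 1.94 Å long (0.35), O1-H1 is 1.10 Å long (0.55).

How do the two bonds to H1 relate? According to the calculation, along the path O1-H1 and O3-H1 change together.

What of the new carbon-carbon bond and the new bond to hydrogen? On the sequence, the blind forecast that C4-C2 would change before O3-H1 along the path has the numbers leaning in its favour: the bond orders put C4-C2 ahead, though the lead is not large enough on every measure for a firm call.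

Does the proton's move form a phase of its own? On the shape of the path, the forecast that the path would run in two stages does not hold: the path has a single stage.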